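Read from left to right, `CC(C)(C)/[CH:7]=[CH:4]/[CH2:3][SiH:2](C)C>>CC(C)(C)[C@H:7]([SiH:2](C)C)[CH:4]=[CH2:3]` puts a tert-butyl group on the alkene carbon C7 and a dimethylsilyl group on the methylene carbon C3, with the alkene carbon C4 between them. As drawn, from left to right, this step is a 1,3-silyl shift of an allylsilane.

What does each reacting atom carry in the reactant? C7 bears one hydrogen, the tert-butyl group and a double bond to C4. The quaternary carbon of the tert-butyl group holds three methyl groups and stands next to C7. C4 bears one hydrogen and joins the double bond to C3. C3 is a methylene carbon, bonded to C4 and to Si2. Si2 bears one hydrogen and two methyl groups beside its bond to C3. The double bond is drawn trans, with the tert-butyl group and C3 on opposite sides of C4-C7. The chain is open, and the reactant holds no ring.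

Which bonds change between these atoms? The Si2-C3 bond breaks, and the Si2-C7 bond forms. C3-C4 rises to a double bond, and C4-C7 drops to a single bond. Silicon keeps its hydrogen and its two methyl groups, and the tert-butyl group stays on C7. No hydrogen changes its atom in the drawing.

What is new in the product? The new bond puts silicon on C7, next to the tert-butyl group, and the new double bond stands at the end of the chain, with C3 as a terminal methylene carbon. C7 now bears four different groups: hydrogen, tert-butyl, dimethylsilyl and vinyl. It is drawn as a stereocentre of one configuration.

The geometries come from B3LYP-D3(BJ)/def2-SVP; the barriers, electronic energies in the gas phase, count from the reactant at its lowest located minimum. The barrier of this step: 52.1 kcal/mol at B3LYP-D3(BJ)/def2-SVP; 50.9 kcal/mol at B3LYP-D3(BJ)/def2-TZVP; the move, -1.2 kcal/mol. Eight of ten of the 138 steps of its class computed alike show a move between -1.6 kcal/mol and -0.9 kcal/mol, with a median of -1.3 kcal/mol: this step lies inside that span. What to allow for on a next step of this class computed alike: 0.4 kcal/mol around the barrier at B3LYP-D3(BJ)/def2-SVP with the class's median added, as in eight of ten or more of these steps. This step's own sum, 50.8 kcal/mol, misses its barrier at B3LYP-D3(BJ)/def2-TZVP by 0.1 kcal/mol: within the allowance; with nothing added the two barriers lie 1.2 kcal/mol apart; this step is itself among the 138 steps counted.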